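As drawn, `C(C#CCCOCCC#N)[N:4]1CCCC[C@@H]1c1cccnc1.CNC([CH2:2][Cl:9])=O>>CNC(=O)[CH2:2][N@+:4]1(CC#CCCOCCC#N)CCCC[C@@H]1c1cccnc1.[Cl-:9]` places a chlorine atom and a carbonyl group on the same methylene carbon, C2, and three carbon substituents on N4. N4 is a ring atom; the ring carbon next to it bears a pyridine ring, and the third substituent is a methylene group attached to the alkyne. The amide nitrogen of the chloroacetamide stands one atom beyond the carbonyl carbon and is not a reacting atom. In the product, N4 carries C2 as a fourth carbon substituent and a formal positive charge, and Cl9 appears as chloride. One bond forms, N4-C2, and one breaks, C2-Cl9. Both reactants are drawn neutral, whereas the products are a cation and an anion, so charge separates between the two sides.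

The drawing shows an SN2 attack on an alkyl halide by a tertiary amine.

The chloroacetamide has C2-Cl9 of length 1.79 Å at the reactant end, and the product has N4-C2 measuring 1.51 Å at the product end of the path. In what comes next, GFN2-xTB provided both the charges and the Wiberg bond orders. How long are these two bonds at the saddle point, and how far has each changed there? The computed structure shows N4-C2 at 2.03 Å and C2-Cl9 at 2.38 Å in the transition state. The same structure has an N4-C2 bond order of 0.39 and a C2-Cl9 bond order of 0.44. Which partner supplies the electrons for the new bond? The substrate has given up charge at the transition state, and the chloroacetamide has taken up charge at the transition state. How high does this transition state lie?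

The source of both geometries and energies is OrbMol v2, which is a neural network potential. From here on, gas-phase free energy (low modes treated after Grimme, 1 atm and 298 K) is meant, counted from the partners' complex, where nothing else is named. The calculation gives the step a 29.5 kcal/mol barrier. The path was traced from a single starting conformer. The potential stands in for ωB97M-V/def2-TZVPD.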